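In the reaction `O[CH3:9].C[N:6](N)[C:7]#N>>C[NH:6]N.N#[C:7][CH2:9]O`, C9 carries a hydroxyl group and the hydrogen H9, while N6 carries a methyl group, an amino group and the cyano group, whose carbon is C7. C7-C9 and N6-H9 form, C9-H9 and N6-C7 break, and the reacting atoms make up a ring of four atoms at the transition state.

The forecaster reasoned that the hydroxyl group would leave C9 no nucleophile. The forecaster argued that N6-C7 would be short and strong. Breaking C9-H9 and N6-C7 at once in a tight ring should cost a great deal. The forecaster concluded that two new bonds of moderate strength would repay this poorly. The hydrogen H9 should move first. The forecaster pictured H9 reaching N6 while N6-C7 would still be largely intact. N6-C7 should release only once H9 had largely arrived. That would make two stages, with C7-C9 growing and H9 shifting in the first and N6 letting go of C7 in the second. The forecaster judged that a transition state balancing weak new bonds against strong old ones would sit near the middle of the path.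

For the calculation, barriers are counted from the complex of the two partners; unless something else is named they are given in electronic energy, in the gas phase, at B3LYP-D3(BJ)/def2-SVP. Throughout, the bond orders are of Wiberg's kind, in the IAO basis and the charges are IAO charges. Along the path the atoms to watch are C7, C9, H9 and N6. 2% into the stretch of the path in which the bonds change, the electronic energy at B3LYP-D3(BJ)/def2-SVP in the gas phase stands at 32.9 kcal/mol above the complex of the two partners; C7-C9 is 2.32 Å long (bond order 0.04), N6-H9 is 1.89 Å long (0.01), C9-H9 is 1.06 Å long (0.88), N6-C7 is 1.36 Å long (1.10).

Where does the transition state lie? The transition state lies at 32% of the stretch of the path in which the bonds change. What do the four bonds look like at that place? 32% into the stretch of the path in which the bonds change, the electronic energy at B3LYP-D3(BJ)/def2-SVP in the gas phase stands at 87.7 kcal/mol above the complex of the two partners; C7-C9 is 1.96 Å long (bond order 0.43), N6-H9 is 1.30 Å long (0.43), C9-H9 is 1.50 Å long (0.28), N6-C7 is 1.46 Å long (0.89). In the calculation the climb to this saddle point comes out as a barrier in electronic energy above the complex of the two partners at ωB97M-V/def2-TZVP//B3LYP-D3(BJ)/def2-SVP in the gas phase that comes to 88.5 kcal/mol, beside a barrier in electronic energy above the complex of the two partners at B3LYP-D3(BJ)/def2-SVP in the gas phase that comes to 87.7 kcal/mol. The blind forecast of 65.0 kcal/mol for the barrier in electronic energy above the complex of the two partners at B3LYP-D3(BJ)/def2-SVP in the gas phase came out 22.7 kcal/mol too low. Regarding its place on the path, the blind forecast that the transition state would be central holds: the four forming and breaking bonds have made 46% of their change in bond order at the transition state, on average: by that measure (under 40% early, over 60% late) it is central; where it lies on the way, in per cent of the stretch, is another measure.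

How do C9-H9 and N6-H9 move relative to each other? Along the path C9-H9 and N6-H9 change together. The bond to set beside them is N6-C7: along the path C9-H9 changes before N6-C7. C9-H9 reaches half of its change at 28% of the stretch of the path in which the bonds change, and N6-C7 reaches half of its change at 60% of that stretch. As to the sequence of the bonds on N6, the blind forecast that N6-H9 would change before N6-C7 along the path has the numbers leaning in its favour: they put N6-H9 ahead, though not by enough on every measure for a firm call. The forecast that the path would run in two stages does not hold: the path runs in one stage.

At 32% of the stretch of the path in which the bonds change the path is not yet at its end: the energy there lies 90.2 kcal/mol above the minimum at the product end of the path. The calculation finds a reaction energy in electronic energy between the minima at the two ends of the path at B3LYP-D3(BJ)/def2-SVP in the gas phase that comes to -2.5 kcal/mol.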